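`O=C(C(F)(F)F)/[CH:4]=[S+:1]/[O-:3].CC(=O)OCC[C:5]#[CH:7]`

The ring in which the bonds change has five atoms, S1, O3, C4, C7 and C5, and the reaction as drawn is `O=C(C(F)(F)F)/[CH:4]=[S+:1]/[O-:3].CC(=O)OCC[C:5]#[CH:7]>>CC(=O)OCC[C:5]1=[CH:7][C@@H:4](C(=O)C(F)(F)F)[S:1][O:3]1`. As drawn, from left to right, this step is a 1,3-dipolar cycloaddition of a sulfine (a thiocarbonyl oxide) to an alkyne. This sulfine has two forms, and this step starts from the one with the larger group on carbon across from the oxygen; its barrier and reaction energy count from that form alone. Partner A is `O=C(/[CH:4]=[S+:1]/[O-:3])C(F)(F)F`, which bears S1, O3 and C4, and partner B is `[CH:7]#[C:5]CCOC(C)=O`, which bears C5 and C7.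

In partner A, C4 carries one hydrogen and a carbonyl group that bears a trifluoromethyl group; C4 is double-bonded to S1, and S1 carries O3, drawn with a positive charge on S1 and a negative charge on O3. In partner B, C5 and C7 share a triple bond; C7 carries a hydrogen, and C5 carries a chain of two methylene groups that ends in the ester group. As drawn, two bonds form, C4-C7 and O3-C5. C4-S1 drops to a single bond, and C7-C5 drops to a double bond. The drawing leaves several questions open. How long are the new bonds at the transition state? Which partner gives electrons to the other? How high is the barrier, and where does the step end?

The optimised saddle point, with a single imaginary frequency of 464i cm-1, has lengths of 2.10 Å for C4-C7 and 2.19 Å for O3-C5 at the transition state. Bond orders serve as the measure of progress along the path. The bond orders are of Wiberg's kind, in the IAO basis and the charges are IAO charges, at B3LYP-D3(BJ)/def2-SVP. The transition state has a bond order of 0.40 for C4-C7 at the transition state and a bond order of 0.29 for O3-C5. Among the bonds already drawn, the same structure shows a bond order of 1.25 for C4-S1, a bond order of 2.41 for C7-C5 and a bond order of 1.18 for S1-O3. Where does that place the structure between reactant and product? On average the two forming bonds stand at 34% of their change in bond order, and this is an early transition state. In the calculation, the path has a single stage.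

Now the electrons. Partner B has given up 0.13 e of charge at the transition state, and partner A has taken up 0.13 e of charge at the transition state.

The energies come next. Unless something else is named, barriers are counted from the separated molecules and given in free energy (harmonic, 1 M), in the gas phase, at ωB97M-V/def2-TZVP//B3LYP-D3(BJ)/def2-SVP. How do the frontier orbitals of the two partners line up? The gap from the HOMO of partner A to the LUMO of partner B at B3LYP-D3(BJ)/def2-SVP, 8.4 eV, is larger than the gap from the HOMO of partner B to the LUMO of partner A at B3LYP-D3(BJ)/def2-SVP, 3.3 eV. What does it cost, in electronic energy, to bend each partner into shape? The electronic distortion energy of partner A at B3LYP-D3(BJ)/def2-SVP in the gas phase, 13.7 kcal/mol, and that of partner B, 13.3 kcal/mol, are about the same. The 13.7 kcal/mol of electronic energy to distort partner A, the 13.3 kcal/mol of electronic energy to distort partner B and the electronic interaction energy of -20.6 kcal/mol between them add up to the barrier of 6.4 kcal/mol in electronic energy above the separated molecules at B3LYP-D3(BJ)/def2-SVP in the gas phase.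

How high is the climb once free energy is counted? The calculation gives a 32.5 kcal/mol barrier at ωB97M-V/def2-TZVP//B3LYP-D3(BJ)/def2-SVP in the gas phase, in free energy (harmonic, 1 M), above the separated molecules. Where does the step end? Its end comes with a -38.1 kcal/mol reaction energy at ωB97M-V/def2-TZVP//B3LYP-D3(BJ)/def2-SVP in the gas phase, in free energy (harmonic, 1 M), between the separate, relaxed molecules of the two sides.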